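The forecaster could see the structures, the bonds that change, the level of theory and the medium; it could see no number of the calculation. The reaction as drawn is `C[C:8](O)([OH:2])[CH:9](O)O.[H]/[N:3]=[CH:5]\C>>C[C:8](O)=[O:2].C[CH:5]([NH2:3])[CH:9](O)O`. Partner A is `C[C:8](O)([OH:2])[CH:9](O)O`, which bears O2, H2, C8 and C9, and partner B is `[H]/[N:3]=[CH:5]\C`, which bears N3 and C5.

What does the drawing itself say? C9 leaves C8 and joins C5, while H2 leaves O2 and joins N3. The bonds C9-C5 and N3-H2 form, and the bonds C9-C8 and H2-O2 break. C8-O2 rises to a double bond and C5-N3 drops to a single bond. The reacting atoms O2, C8, C9, C5, N3 and H2 form a ring of six atoms at the transition state.

Which barrier would such a step have? The forecaster pictured a carbon transfer in one motion, with the proton moving from O2 to N3 in the same event. It reasoned that the collapse of C8 into a carboxylic acid would drive the leaving side. It argued that protonation of N3 would activate C5 toward attack by carbon. The forecaster judged that breaking a full carbon-carbon single bond would cost a lot. It expected C9 to pass through a state only partly bonded to both partners, with carbanion character stabilised by nothing but its two hydroxyl groups. The forecaster concluded that the proton relay and the formation of the acid would pay part of the price, and that the barrier would stay below that of a simple heterolysis.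

What would the transition state look like? The forecaster expected a central transition state, roughly symmetric in the two carbon-carbon distances. It assumed that the carbon reorganisation would keep it there, with the proton partway between O2 and N3.

Now the calculation. What sort of saddle point does it reach? The optimised structure has a single imaginary frequency of 449i cm-1, and the path runs in one stage. Of the stretching of the four forming and breaking bonds in the imaginary mode, C9-C8 makes up 62%.

How long is the bond that C9 gives up? The path runs from C9-C8 at 1.54 Å at the reactant end of the path to C9-C8 at 2.34 Å at the transition state. The forecast of 2.15 Å for C9-C8 is 0.19 Å shorter than the calculated value.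

And the bond that C9 takes up? The calculation has C9-C5 at 1.54 Å at the product end of the path and C9-C5 at 2.58 Å at the transition state. The forecast of 2.20 Å for C9-C5 is 0.38 Å shorter than the calculated value.

What of the proton? On the oxygen side the path runs from H2-O2 at 0.99 Å at the reactant end of the path to H2-O2 at 1.61 Å at the transition state. On the nitrogen side the computed structures place N3-H2 at 1.06 Å beside N3-H2 at 1.02 Å at the product end of the path.

The charges are IAO charges and the bond orders are of Wiberg's kind, in the IAO basis, at B3LYP-D3(BJ)/def2-SVP. How far has each bond come by that measure? For the two carbon bonds, C9-C8 has made 62% of its change in bond order at the transition state, and C9-C5 has made 24% of its change in bond order. For the proton, H2-O2 has made 80% of its change in bond order, and N3-H2 has made 77% of its change in bond order. On average the four forming and breaking bonds stand at 61% of their change in bond order. The blind forecast that the transition state would be central does not hold: the transition state is late. As for the sequence, along the path N3-H2 changes before C9-C5, and along the path H2-O2 and N3-H2 change together.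

What does this structure cost? What follows is electronic energy at ωB97M-V/def2-TZVP on geometries from B3LYP-D3(BJ)/def2-SVP in the gas phase wherever nothing else is named, with each barrier counted from the complex of the two partners. The electronic distortion energy of partner B at B3LYP-D3(BJ)/def2-SVP in the gas phase, 7.0 kcal/mol, is smaller than that of partner A, 134.8 kcal/mol. Against this stands an electronic interaction energy of -92.3 kcal/mol between the two distorted partners at the transition state at B3LYP-D3(BJ)/def2-SVP in the gas phase. On charge, partner A has taken up 0.25 e of charge at the transition state, and partner B has given up 0.25 e of charge at the transition state.

What is the step worth overall? It comes with a -17.3 kcal/mol reaction energy in electronic energy between the minima at the two ends of the path at ωB97M-V/def2-TZVP//B3LYP-D3(BJ)/def2-SVP in the gas phase.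

What remains is the climb to the saddle point. With the saddle point and the minima on both sides kept as optimised at B3LYP-D3(BJ)/def2-SVP, the barrier in electronic energy above the complex of the two partners in the gas phase comes to 59.7 kcal/mol at B3LYP-D3(BJ)/def2-SVP, 68.7 kcal/mol at M06-2X/def2-TZVP and 68.7 kcal/mol at ωB97M-V/def2-TZVP. The blind forecast of 36.0 kcal/mol for the barrier in electronic energy above the complex of the two partners at ωB97M-V/def2-TZVP//B3LYP-D3(BJ)/def2-SVP in the gas phase lies 32.7 kcal/mol under the calculated value.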